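In `CC(C)[c:1]1[n:9][n:2](C)[c:6](=O)[o:8]1>>CC(C)[C:1]#[N+:9][N-:2]C.O=[C:6]=[O:8]` two bonds have to break, C1-O8 and N2-C6, and none has to be made. One molecule goes in and two come out, with no second reagent in the drawing. The starting material is a neutral ring of five atoms: two carbons, two nitrogens and one oxygen. Going round it, C1 is joined to N9, N9 to N2, N2 to C6, C6 to O8, and O8 back to C1. An isopropyl group sits on C1 and a methyl group on N2, while C6 carries a carbonyl oxygen outside the ring. N9 and O8 carry no group. With both cuts made, the ring is gone and the atoms part into two molecules. One of them is carbon dioxide, in which C6 bears its carbonyl oxygen and C6-O8 rises to a double bond. The other is an open chain of C1, N9 and N2, in which C1-N9 is drawn as a triple bond, N9 bears a positive charge and N2 a negative charge. A card (the numbers of one class's reactions, counted together) of this reaction's class rests on 34 reactions that we have computed ourselves; each is, as drawn, a loss of carbon dioxide from a 1,3,4-oxadiazol-2(3H)-one to a nitrile imine; they all start from a 3-methyl-1,3,4-oxadiazol-2-one with a group at position 5, a 3-ethyl-1,3,4-oxadiazol-2-one with a carbon group at position 5, a 5-methyl or 5-phenyl-1,3,4-oxadiazol-2-one with a group on nitrogen 3, or a 5-methyl-3-phenyl-1,3,4-oxadiazol-2-one with a group in the meta position. Energies are electronic energies at ωB97M-V/def2-TZVP//B3LYP-D3(BJ)/def2-SVP in the gas phase; a barrier counts from the minimum at the reactant end of the path. The card's barriers have a median of 58.8 kcal/mol; eight of ten lie between 57.0 kcal/mol and 61.1 kcal/mol. On its own members, one left out at a time, the card's estimate errs by 1.6 kcal/mol on the mean and stays within two kcal/mol for 79% of them. This reaction's own estimate, made without it, is 58.8 kcal/mol. The barrier that the calculation finds for this reaction is 58.8 kcal/mol. Among the card's barriers this one lies inside the span that holds eight of ten. Estimate and calculation agree to the tenth, where the card's mean error is 1.6 kcal/mol. At the saddle point, C1-O8: between 2.30 Å and 2.52 Å in eight of ten of the card's reactions, 2.47 Å by the card's estimate, 2.55 Å in the calculation; N2-C6: between 1.65 Å and 1.76 Å in eight of ten of the card's reactions, 1.67 Å by the card's estimate, 1.67 Å in the calculation.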